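What becomes of the bonds in the step `[H]/[N:7]=[C:1](\OO)[CH:6](C)[CH2:9][CH3:2]>>C/[CH:6]=[C:1](/OO)[NH2:7].[CH2:2]=[CH2:9]`, and what barrier does the calculation give it?

Its class: steps of two public data sets, computed anew, in which bonds between the same elements form, break and change their order in the same pattern.

One bond has to be made and two have to be broken: N7-H2 forms, C2-H2 breaks and C6-C9 breaks. Three further bonds change their order: C9-C2 rises to a double bond, C6-C1 rises to a double bond, and C1-N7 drops to a single bond. The reactant `[H]/[N:7]=[C:1](\OO)[CH:6](C)[CH2:9][CH3:2]` is one neutral open-chain molecule, and no atom in it carries a formal charge. C1 is an imine carbon: it is doubly bonded to N7 and singly bonded to C6 and to the oxygen of a hydroperoxy group. N7 bears one hydrogen of its own, and that hydrogen stays on it. C6 bears one hydrogen, a methyl group and an ethyl group. In the ethyl group C9 is the methylene carbon attached to C6, and C2 is the terminal methyl carbon that bears H2 and two further hydrogens. H2 therefore passes from C2 to N7, and the two carbons of the ethyl group leave C6 as one unit. At the saddle point the reacting atoms N7, C1, C6, C9, C2 and H2 form a ring of six atoms. The hydroperoxy group and the methyl group on C6 stand outside this ring, and their bonds take part in none of the changes. The new molecules are ethene `[CH2:2]=[CH2:9]`, built from C9 and C2, and `C/[CH:6]=[C:1](\[NH2:7])OO`, in which C1 now bears an amino group beside the hydroperoxy group and C6 bears its methyl group and one hydrogen.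

On geometries from B3LYP-D3(BJ)/def2-SVP throughout: electronic energies in the gas phase, with barriers from the minimum at the reactant end of the path. -1.1 kcal/mol: by so much this step's barrier moves from B3LYP/def2-SVP, 57.9 kcal/mol, to B3LYP-D3(BJ)/def2-SVP, 56.8 kcal/mol. In its class, 41 steps computed alike, the same change comes to -0.8 kcal/mol in the median and to between -1.3 kcal/mol and -0.3 kcal/mol in eight of ten: this step lies inside that span. What to allow for on a next step of this class computed alike: 0.5 kcal/mol around the barrier at B3LYP/def2-SVP with the class's median added, as in eight of ten or more of these steps. For this step the sum is 57.1 kcal/mol and the barrier at B3LYP-D3(BJ)/def2-SVP 56.8 kcal/mol: 0.3 kcal/mol apart, within the allowance; with nothing added the two barriers lie 1.1 kcal/mol apart; this step is itself among the 41 steps counted.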